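`C[CH:8]1[CH2:4][O:5][CH2:3]1`

A methyl group sits on C8, the ring carbon two bonds from O5, and O5 stands between two methylene carbons, C3 and C4: `C[CH:8]1[CH2:4][O:5][CH2:3]1>>C[CH:8]=[CH2:4].[O:5]=[CH2:3]`. A class here gathers steps in which the same bonds change; in this step a carbon-carbon bond breaks, a carbon-oxygen bond breaks, a carbon-carbon single bond becomes a double bond and a carbon-oxygen single bond becomes a double bond; its fellow members are steps that start from one molecule, from two public data sets, recomputed here. Membership goes by the changing bonds and by which of them share an atom, not by what else the molecule bears; the largest member has 9 non-hydrogen atoms. The reactant, `C[CH:8]1[CH2:4][O:5][CH2:3]1`, is an oxetane, a saturated ring of four atoms with one oxygen in it. The ring runs C8, C4, O5, C3 and back to C8, and C8 bears one hydrogen beside its methyl group. Of the four ring bonds, C8-C3 breaks and C4-O5 breaks; these two share no atom. Each of the remaining ring bonds, C8-C4 and O5-C3, rises to a double bond. At the saddle point the reacting atoms C8, C4, O5 and C3 form a ring of four atoms. One molecule gives two. C8 and C4 now carry the double bond of propene, `[CH2:4]=[CH:8]C`, with the methyl group and one hydrogen on C8 and two hydrogens on C4. O5 and C3 carry the double bond of formaldehyde, `[CH2:3]=[O:5]`, with two hydrogens on C3 and nothing further on O5. In this class one molecule passes through the saddle point; level, geometries and harmonic frequencies: B3LYP-D3(BJ)/def2-SVP, gas phase; both barriers count from the minimum at the reactant end of the path. A barrier with zero-point energy is the electronic barrier plus the change in the energy that vibrations retain at absolute zero. This step's barrier goes from 68.5 kcal/mol in electronic energy to 64.5 kcal/mol with zero-point energy: by -4.0 kcal/mol. -3.1 kcal/mol is the median correction over 90 of the class's steps, and -4.0 kcal/mol to -2.4 kcal/mol holds four in five of them; the step told here lies at the lower end of that range. An estimate for a further step of the class: its electronic barrier with 3.1 kcal/mol taken off, give or take 0.9 kcal/mol; at least four counted steps in five bear that out. Here: 65.4 kcal/mol with the median correction, 64.5 kcal/mol by the calculation: 0.9 kcal/mol apart, inside the margin.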